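Question: for the step `C#[C:9][C:1](C)(OC[C:8](C)=[CH2:2])[OH:7]>>C#[C:9][C:8](C)(CO[C:1](C)=[O:7])[CH3:2]`, what did a forecast made from the drawings alone say about the barrier, the position of the transition state and two bond lengths, and what does the calculation give?

The forecaster could see the two drawn structures, the list of bonds that change, and the method and medium to be used. It could see neither an energy nor a geometry. The reactant is `C#[C:9][C:1](C)([OH:7])OC[C:8](=[CH2:2])C`, and the product is `C#[C:9][C:8](C)([CH3:2])CO[C:1](C)=[O:7]`, a single molecule. In the reactant C1 carries the hydroxyl group made of O7 and H7, a methyl group, an ether oxygen and the alkynyl carbon C9. The ether oxygen is joined through a methylene group to C8, which bears a methyl group and is doubly bonded to the terminal carbon C2. Between the two drawings C2-H7 forms and C8-C9 forms. O7-H7 breaks and C1-C9 breaks. C1-O7 rises to a double bond, and C8-C2 drops to a single bond. The six reacting atoms H7, O7, C1, C9, C8 and C2 make up a ring at the transition state.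

The forecaster reasoned that the driving force should be considerable, since a carbonyl double bond, a carbon-hydrogen bond and a carbon-carbon bond would be gained. It thought that the linear alkynyl carbon could bridge its two partner carbons at low cost. It also thought that the hydrogen should go to the terminal alkene carbon and the alkynyl group to the substituted one. The forecaster argued that breaking a carbon-carbon single bond in a neutral ring of this kind would be costly, so that the barrier should be no low one. The forecaster judged that the release of energy would pull the transition state toward the reactant side, but that the hydrogen transfer should stand in the middle of its change. Its guess for the position was therefore central. It expected a clearly stretched C1-C9 and a mildly lengthened O7-H7.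

Now the geometry. The saddle point shows 1.23 Å for C2-H7 and 2.02 Å for C8-C9 and 1.42 Å for O7-H7 and 1.60 Å for C1-C9 at the transition state. For how far the bonds have changed a convention is needed: the bond orders are of Wiberg's kind, in the IAO basis and the charges are IAO charges, at B3LYP-D3(BJ)/def2-SVP on the data set's geometries. On the two bonds to hydrogen: O7-H7 has made 67% of its change in bond order at the transition state, and C2-H7 has made 63% of its change in bond order. On the two bonds to the alkynyl carbon: C8-C9 has made 37% of its change in bond order, and C1-C9 has made 20% of its change in bond order. Across all four, the four forming and breaking bonds have made 47% of their change in bond order on average. The charges at the hydrogen transfer come out as 0.24 e on H7, -0.50 e on O7 and -0.43 e on C2.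

Next the energies, with their convention: barriers are counted from the reactant as the data set optimised it on its own; unless something else is named they are given in electronic energy, in the gas phase, at B3LYP-D3/TZVP. The saddle point and the energies, at B3LYP-D3/TZVP, come from the RGD1 data set, which assigned the saddle point to this reaction with a trained classifier and reports no path followed from it at a DFT level; ours, on the data set's geometries, are the bond orders and charges, at B3LYP-D3(BJ)/def2-SVP. The calculation gives a barrier of 59.1 kcal/mol in electronic energy at B3LYP-D3/TZVP in the gas phase (above the reactant as the data set optimised it on its own). For the two sides it gives a reaction energy in electronic energy at B3LYP-D3/TZVP in the gas phase (between the molecules of the two sides, each as the data set optimised it on its own) that comes to -30.6 kcal/mol. For the back reaction it gives a reverse barrier of 89.7 kcal/mol in electronic energy at B3LYP-D3/TZVP in the gas phase (above the product as the data set optimised it on its own).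

The verdicts come item by item. On the barrier: the blind forecast of 38.0 kcal/mol for the barrier in electronic energy at B3LYP-D3/TZVP in the gas phase (above the reactant as the data set optimised it on its own) lies 21.1 kcal/mol under the calculated value. On the position of the transition state: the blind forecast that the transition state would be central holds: this is a central transition state. On the oxygen-hydrogen distance: the blind forecast of 1.18 Å for O7-H7 at the transition state is 0.24 Å shorter than the calculated value. On the breaking carbon-carbon bond: the forecast of 2.15 Å for C1-C9 is 0.55 Å longer than the calculated value.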